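`CN1CCN(c2ccc3c(n2)[n:4]([CH2:9][CH2:5]C)[c:11](-[c:10]2[c:3]([F:2])ccc[cH:7]2)[n:1]3)CC1`

The bond C11-C10 is the one that turns when you ask whether these two rings can swing past each other. Here is the molecule: `CN1CCN(c2ccc3c(n2)[n:4]([CH2:9][CH2:5]C)[c:11](-[c:10]2[c:3]([F:2])ccc[cH:7]2)[n:1]3)CC1`. The source of energies and coordinates is OrbMol v2, a neural network potential. C11 belongs to the five-membered ring of a fused pair, and the six-membered partner in that pair, a pyridine ring, carries a methylpiperazine group at its far end. C10 belongs to a benzene ring, and the bond between them joins the two ring systems. What happens here is the passage of two linked aromatic rings through a common plane. Of the four atoms beside the axis, N4 bears a methylene carbon, N1 is bare, C3 bears a fluorine and C7 bears a hydrogen. A propyl chain runs out from N4 through C9, and C9-C5 carries it away from the ring. No bond forms or breaks here, and start and end are drawn alike, with only the shape to follow.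

The drawing leaves several questions open. Which atoms face each other as the rings cross? How far into one plane do the rings come? Does the bond C11-C10 itself change? Which atoms come nearest at each crossing? Does the propyl chain stay still? What does the passage cost, and where does it end?

At the top of the barrier N4 faces C7 and N1 faces C3. The angle between the two ring planes reads 1° at the top of the barrier, against about 50° in the starting form and about 60° in the final form. The torsion N4-C11-C10-C3 measures 179° at the top of the barrier. In the starting form C11-C10 is 1.47 Å, at the top of the barrier 1.48 Å, in the final form 1.48 Å. Where N4 passes C7, the nearest approach is H9···H7 at 1.86 Å. At the top of the barrier, where N1 meets C3, N1···F2 is down to 2.61 Å. The group joined through C9-N4 turns as well: at the top of the barrier the dihedral angle C5-C9-N4-C11 comes to -77°.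

Now for the energies. Energies are gas-phase electronic energy, measured from the first minimum. The passage crosses a saddle point 7.2 kcal/mol above the start. One starting conformer stands behind the barrier. The step ends 1.8 kcal/mol above its start. The final form then faces a return barrier of 5.4 kcal/mol. The potential approximates ωB97M-V with def2-TZVPD. Keep one limit in mind as you read these figures. Only this passage was computed, not the one that brings N4 past C3.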